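The chloro member: `Cl[C:9]1=[C:7](c2ccccc2)[O:4][C:10](=[O:1])[C:3]1=[O:5]>>[O+:1]#[C-:10].Cl[C:9]([C:7](c1ccccc1)=[O:4])=[C:3]=[O:5]`

The 1,3-dioxolan-2-yl member: `c1ccc([C:7]2=[C:9](C3OCCO3)[C:3](=[O:5])[C:10](=[O:1])[O:4]2)cc1>>[O+:1]#[C-:10].c1ccc([C:7](=[O:4])[C:9](C2OCCO2)=[C:3]=[O:5])cc1`

The two reactions drawn here belong to one class: read from left to right, each is a loss of carbon monoxide from a furan-2,3-dione to an alpha-oxoketene.

What stays the same in both reactions is the ring and everything that happens to it. Each starting material is a five-membered ring of one oxygen and four carbons, with two carbonyl groups side by side and a phenyl group on the ring's carbon-carbon double bond. Going round by the labels, O4 is joined to C10, which carries O1 as its carbonyl oxygen. C10 is joined to C3, which carries O5, and C3 is joined to C9. C9 is double-bonded to C7, which bears the phenyl group and closes the ring back to O4.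

Two bonds break, O4-C10 and C10-C3, and none forms between atoms that were apart. That takes C10 and O1 out of the ring as carbon monoxide, with C10-O1 rising to a triple bond. O4 stays on C7, and O4-C7 rises to a double bond, giving a ketone carbonyl beside the phenyl group. C9-C7 drops to a single bond and C3-C9 rises to a double bond, so C9, C3 and O5 make up the ketene unit.

The one thing changed is the group on C9: a chlorine atom in the chloro member, a 1,3-dioxolan-2-yl group in the 1,3-dioxolan-2-yl member. That group is a saturated five-membered ring with two oxygens, attached through the carbon between them. C9 stands next to C3, whose bond to C10 breaks, and the group stays on C9 in the ketene product. Carbon monoxide is the same molecule from both members.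

Each structure is the one optimised at B3LYP-D3(BJ)/def2-SVP, whatever the level of its energy; all barriers here are electronic energies in the gas phase; for either member a barrier is the height above the reactant at its lowest located minimum; two barriers that lie 1.0 kcal/mol or less apart count as too close to call.

The chloro member comes to a barrier of 35.5 kcal/mol at B3LYP-D3(BJ)/def2-SVP, the 1,3-dioxolan-2-yl member to one of 32.4 kcal/mol: the 1,3-dioxolan-2-yl member has the lower barrier, by 3.1 kcal/mol.

At ωB97M-V/def2-TZVP one finds a barrier of 33.2 kcal/mol for the chloro member and of 31.1 kcal/mol for the 1,3-dioxolan-2-yl member; the 1,3-dioxolan-2-yl member's is the lower by 2.1 kcal/mol.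

The chloro member's barrier moves by -2.3 kcal/mol from B3LYP-D3(BJ)/def2-SVP to ωB97M-V/def2-TZVP, the 1,3-dioxolan-2-yl member's by -1.3 kcal/mol; the gap between the two, counted as the 1,3-dioxolan-2-yl member's barrier less the chloro member's, changes from -3.1 kcal/mol to -2.1 kcal/mol, by 1.0 kcal/mol.

Taking the counted pairs of the class together, 345 pairs of 238 reactions, barriers move by 0.7 kcal/mol in the median, gaps by 0.5 kcal/mol, each taken without its sign; in eight of ten pairs the gap moves by 1.9 kcal/mol at most; of the 196 pairs whose gap is called at B3LYP-D3(BJ)/def2-SVP, the order at ωB97M-V/def2-TZVP is the same in 171, the reverse in 2 and too close to call in 23; this pair is one of those counted.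

As for a further pair of this class, take the gap at B3LYP-D3(BJ)/def2-SVP as the estimate of the gap at ωB97M-V/def2-TZVP, usually to within 1.9 kcal/mol; against a gap's 0.5 kcal/mol, a barrier's own median move is 0.7 kcal/mol: more, but not twice as much; how true either level is lies outside these numbers.

This pair's gap moves by 1.0 kcal/mol, within the allowance of 1.9 kcal/mol; the order of the two holds, with the 1,3-dioxolan-2-yl member the lower at B3LYP-D3(BJ)/def2-SVP as at ωB97M-V/def2-TZVP.

How often such an estimate holds was counted on some computed cases of the class; for further cases it may hold less often.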